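`COC(=O)[CH:5]=[N+:3]=[N-:7].C[C:9]#[C:6]CO`

The bonds of this reaction change in a ring of five atoms: C5, N3 and N7 of `COC(=O)[CH:5]=[N+:3]=[N-:7]`, and C6 and C9 of `C[C:9]#[C:6]CO`. In the diazo compound, C5 carries one hydrogen and the ester group and is doubly bonded to N3. N3 bears a formal positive charge and is doubly bonded to N7, the end atom of the chain, which bears a formal negative charge. In the alkyne, C6 and C9 are joined by a triple bond; C9 carries a methyl group and C6 carries a hydroxymethyl group. The chain C5, N3, N7 has two ends, and the triple bond has two carbons with different substituents. Each end of the chain can meet either carbon, provided that the two ends go to different carbons, and this gives exactly two ways to close the ring. Path 2 is drawn as `COC(=O)[CH:5]=[N+:3]=[N-:7].C[C:9]#[C:6]CO>>COC(=O)[C@@H:5]1[N:3]=[N:7][C:9](C)=[C:6]1CO`. Here C5-C6 forms and N7-C9 forms, and the ring closes to `COC(=O)[C@@H:5]1[N:3]=[N:7][C:9](C)=[C:6]1CO`, with the hydroxymethyl group on the ring carbon bonded to C5 and the methyl group on the ring carbon bonded to N7. Path 1 is drawn as `COC(=O)[CH:5]=[N+:3]=[N-:7].C[C:9]#[C:6]CO>>COC(=O)[C@@H:5]1[N:3]=[N:7][C:6](CO)=[C:9]1C`. Here C5-C9 forms and N7-C6 forms, and the ring closes to `COC(=O)[C@@H:5]1[N:3]=[N:7][C:6](CO)=[C:9]1C`, with the methyl group on the ring carbon bonded to C5 and the hydroxymethyl group on the ring carbon bonded to N7. The two products are isomers, and they differ in which of the two ring carbons holds which group. On both paths C5-N3 drops to a single bond, and the triple bond between C6 and C9 drops to a double bond inside the ring. N3-N7 is drawn double on both sides of the reaction. Several questions remain open. How high is the barrier on each path, and how far apart do the two barriers lie? What charge do the atoms that take up new bonds carry at each transition state? How do the two reaction energies stand to each other? Each path leads from the two molecules to a transition state with the five reacting atoms in a ring. Both optimised structures are s-trans: the carbonyl group on C5, which takes no part in the reaction, has its oxygen on the side of its bond to C5 away from the double bond C5-N3. Both paths start from the same two molecules. What follows is electronic energy at ωB97M-V/def2-TZVP on geometries from B3LYP-D3(BJ)/def2-SVP in the gas phase, with each barrier counted from the separated molecules, wherever nothing else is named. Set side by side, the barrier in electronic energy above the separated molecules at ωB97M-V/def2-TZVP//B3LYP-D3(BJ)/def2-SVP in the gas phase on path 1, 20.1 kcal/mol, and that on path 2, 19.1 kcal/mol, are about the same. As for the distance between them, the barrier in electronic energy above the separated molecules at ωB97M-V/def2-TZVP//B3LYP-D3(BJ)/def2-SVP in the gas phase of path 2 and that of path 1 lie 1.0 kcal/mol apart, which counts as about the same. On these barriers, path 2 and path 1 lie too close to name a winner. Where do the two transition states differ, and where do they coincide? Charges are IAO charges and bond orders are Wiberg bond orders in the IAO basis, at B3LYP-D3(BJ)/def2-SVP. Turning to the structures of the two saddle points, the two paths are about the same in the mean share of their change in bond order that the two forming bonds have made, the charge on C5 and the synchronicity, all at the transition state. As for their position on the way to the products, the transition state is early in both paths. Three of the atoms that take up a new bond remain to be compared. Path 2 has N7 with a charge of -0.06 e at the transition state of path 2, C6 with a charge of -0.09 e and C9 with a charge of -0.05 e. Path 1 has N7 with a charge of -0.08 e at the transition state of path 1, C6 with a charge of -0.09 e and C9 with a charge of -0.05 e. The two isomeric products come next. The reaction energy in electronic energy between the separate, relaxed molecules of the two sides at ωB97M-V/def2-TZVP//B3LYP-D3(BJ)/def2-SVP in the gas phase on path 2, -51.1 kcal/mol, is lower than that on path 1, -49.5 kcal/mol. One further pair of barriers belongs beside the first pair. The barrier in electronic energy above the separated molecules at B3LYP-D3(BJ)/def2-SVP in the gas phase on path 1, 15.1 kcal/mol, is higher than that on path 2, 12.9 kcal/mol.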